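Good morning, everyone. Begin at the reactant end of the path, with this molecule on your page: `[O-][O+]=C1CCC(C(F)F)CC1`. What do you see? You see a six-membered carbon ring. One ring carbon carries a difluoromethyl group, and the ring carbon across from it carries a chain of two oxygens. Now put the labels on and take the whole step as drawn: `FC(F)[C@H]1CC/[C:2](=[O+:4]/[O-:9])[CH2:1]C1>>FC(F)[C@H]1CC[C:2]([O:4][OH:9])=[CH:1]C1`.

Read the left side slowly. C2 is the ring carbon with the oxygens. It is double-bonded to O4, which bears a formal positive charge, and O4 is joined to O9, which bears a formal negative charge. C1 is a ring carbon next to C2, and it holds H1, the one hydrogen that moves. Now read the right side. Where is H1? You find it on O9, so the H1-O9 bond forms and the H1-C1 bond breaks. What happens to the bonds around C2? C1-C2 rises to a double bond, and C2-O4 drops to a single bond. Both formal charges are gone on the right. Is the ring opened? You can check that yourself: it stays whole, with six carbons on each side of the arrow.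

As drawn, from left to right, this step is a 1,4-shift of a hydrogen from the syn alkyl group of a carbonyl oxide to its end oxygen.

Now we follow the path, and you need two conventions for that. From here on, energies are given in electronic energy at B3LYP-D3(BJ)/def2-SVP in the gas phase and a barrier is counted from the minimum at the reactant end of the path, unless something else is named. Also, the charges are IAO charges and the bond orders are of Wiberg's kind, in the IAO basis.

Keep your eye on H1 and on its bonds to O9 and C1. The point at 5% of the stretch of the path in which the bonds change has an electronic energy at B3LYP-D3(BJ)/def2-SVP in the gas phase of 5.0 kcal/mol above the minimum at the reactant end of the path, with 1.98 Å for H1-O9 (bond order 0.06), 1.11 Å for H1-C1 (0.85).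

Where does the transition state lie? The transition state lies at 40% of the stretch of the path in which the bonds change.

Which distances does H1 have there? The point at 40% of the stretch of the path in which the bonds change has an electronic energy at B3LYP-D3(BJ)/def2-SVP in the gas phase of 14.7 kcal/mol above the minimum at the reactant end of the path, with 1.40 Å for H1-O9 (bond order 0.35), 1.33 Å for H1-C1 (0.52).

How high is the climb? The calculation arrives at a barrier that comes to 14.7 kcal/mol in electronic energy above the minimum at the reactant end of the path at B3LYP-D3(BJ)/def2-SVP in the gas phase. Beside it stands a barrier that comes to 14.5 kcal/mol in electronic energy above the minimum at the reactant end of the path at ωB97M-V/def2-TZVP//B3LYP-D3(BJ)/def2-SVP in the gas phase.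

Is this transition state early, central or late? Early or late is judged here by the bond orders: on average the two forming and breaking bonds have come 41% of their way at the transition state (early under 40%, late over 60%), which makes it central; the place on the way, in per cent of the stretch, is a second measure. The path runs in one stage.

Now look again at H1-O9 and H1-C1. The point at 49% of the stretch of the path in which the bonds change has an electronic energy at B3LYP-D3(BJ)/def2-SVP in the gas phase of 12.0 kcal/mol above the minimum at the reactant end of the path, with 1.25 Å for H1-O9 (bond order 0.50), 1.45 Å for H1-C1 (0.35).

The path goes on beyond the point at 49% of that stretch: the energy there is still 31.1 kcal/mol above the minimum at the product end of the path. The step as drawn has a -19.1 kcal/mol reaction energy in electronic energy between the minima at the two ends of the path at B3LYP-D3(BJ)/def2-SVP in the gas phase.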